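`COC(=O)[C:4]#[N+:5][O-:9].FC(F)(F)Oc1ccc([C:1]#[N:8])cc1`

The bonds that have to be made are C4-N8 and O9-C1, and the reaction as drawn is `COC(=O)[C:4]#[N+:5][O-:9].FC(F)(F)Oc1ccc([C:1]#[N:8])cc1>>COC(=O)[c:4]1[n:5][o:9][c:1](-c2ccc(OC(F)(F)F)cc2)[n:8]1`. As drawn, from left to right, this step is a 1,3-dipolar cycloaddition of a nitrile oxide to a cyano group. In the reactant on the left, C4 carries the ester group and stands in a triple bond to N5; N5 bears a formal positive charge and is joined to O9, which bears a formal negative charge. The other reactant, `[N:8]#[C:1]c1ccc(OC(F)(F)F)cc1`, has C1 in a triple bond to N8, and C1 is attached to a benzene ring that carries the trifluoromethoxy group in the para position. No bond has to be broken outright: C4-N5, N5-O9 and N8-C1 link the same atoms on each side of the arrow. C4-N5 and N8-C1 are drawn as triple bonds on the left and as ring bonds on the right. C4-N8 joins the carbon bearing the ester group to the nitrogen of the cyano group, and O9-C1 joins the oxygen to the carbon of the cyano group. The new ring on the right has five atoms, in the sequence C4, N5, O9, C1 and N8. The ester group stays on C4 and the aryl ring stays on C1, both outside that ring. The formal charges on N5 and O9 are gone in the product as drawn.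

For what follows, unless something else is named, barriers are counted from the complex of the two partners and given in electronic energy, in the gas phase, at B3LYP-D3(BJ)/def2-SVP. The charges are IAO charges and the bond orders are of Wiberg's kind, in the IAO basis.

The path is best followed through the two new contacts, C4-N8 and O9-C1. 3% of the way along the stretch of the path in which the bonds change, the electronic energy at B3LYP-D3(BJ)/def2-SVP in the gas phase lies 13.3 kcal/mol above the complex of the two partners; C4-N8 measures 2.30 Å (bond order 0.09), O9-C1 measures 2.67 Å (0.05).

Do C4-N8 and O9-C1 change at once, or one after the other? Along the path C4-N8 changes before O9-C1. How far along the stretch does each of them reach the middle of its change? C4-N8 has made half of its change by 40% of the stretch of the path in which the bonds change, and O9-C1 has made half of its change by 69% of that stretch. The path has a single stage.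

Where does the transition state lie on this path? 27% of the stretch of the path in which the bonds change lies before the transition state. Judged by how far the bond changes have come at the transition state, 21% on average (under 40% early, over 60% late), the transition state is early; the per cent of the stretch says where it lies on the way, which is another measure. The calculation assigns this saddle point a 17.8 kcal/mol barrier above the complex of the two partners, in electronic energy at B3LYP-D3(BJ)/def2-SVP in the gas phase. Beside it stands a 20.0 kcal/mol barrier above the complex of the two partners, in electronic energy at ωB97M-V/def2-TZVP//B3LYP-D3(BJ)/def2-SVP in the gas phase.

Look again at C4-N8 and O9-C1 in that region of the path. 27% of the way along the stretch of the path in which the bonds change, the electronic energy at B3LYP-D3(BJ)/def2-SVP in the gas phase lies 17.8 kcal/mol above the complex of the two partners; C4-N8 measures 1.98 Å (bond order 0.34), O9-C1 measures 2.44 Å (0.16). From the point at 27% of that stretch the energy has 65.9 kcal/mol yet to fall to the minimum at the product end of the path. The calculation gives a reaction energy of -48.1 kcal/mol between the minima at the two ends of the path, in electronic energy at B3LYP-D3(BJ)/def2-SVP in the gas phase.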